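Look first at what sits on the reacting atoms. In `CC(C)O[CH:2]=[CH2:6]` the carbon C2 carries an isopropoxy group through an ether oxygen, while C6 is a bare methylene end. In `C[C:7](=[O:9])[O:8][OH:5]` the oxygen O5 bears H5 and is tied through O8 to the carbon C7, which holds a methyl group and the carbonyl oxygen O9. What must happen? C6-O5 forms and C2-O5 forms, which closes a three-membered ring in `CC(C)O[C@H:2]1[CH2:6][O:5]1`. O5-H5 breaks, O5-O8 breaks, and H5-O9 forms, which leaves `CC(=O)O`.

How high would you place the climb from the drawings alone? The forecaster reasoned that the alkoxy group should feed electron density into the double bond and make it a better partner for O5. It expected this to trim the barrier of a plain alkene. For the reaction energy, the forecaster argued that a weak oxygen-oxygen bond and a pi bond would be traded for two carbon-oxygen bonds. It thought the small ring would take back only some of that release.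

Now you need a convention: energies are given in electronic energy at ωB97M-V/def2-TZVP//B3LYP-D3(BJ)/def2-SVP in the gas phase, unless something else is named, and a barrier is counted from the separated molecules. For this saddle point the calculation gives a barrier in electronic energy above the separated molecules at ωB97M-V/def2-TZVP//B3LYP-D3(BJ)/def2-SVP in the gas phase that comes to 21.4 kcal/mol. On the climb, the blind forecast of 14.0 kcal/mol for the barrier in electronic energy above the separated molecules at ωB97M-V/def2-TZVP//B3LYP-D3(BJ)/def2-SVP in the gas phase came out 7.4 kcal/mol too low. The two sides are separated by a reaction energy in electronic energy between the separate, relaxed molecules of the two sides at ωB97M-V/def2-TZVP//B3LYP-D3(BJ)/def2-SVP in the gas phase that comes to -50.2 kcal/mol. The blind forecast of -58.0 kcal/mol for the reaction energy in electronic energy between the separate, relaxed molecules of the two sides at ωB97M-V/def2-TZVP//B3LYP-D3(BJ)/def2-SVP in the gas phase came out 7.8 kcal/mol too low.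

Is that one barrier the whole story? Change the kind of energy and see. To begin, going from electronic energy to electronic energy with zero-point energy at B3LYP-D3(BJ)/def2-SVP in the gas phase moves the barrier, counted from the separated molecules, by 0.0 kcal/mol, which counts as about the same. The enthalpy of activation is the gap in enthalpy between the saddle point and the starting molecules, with the vibrational and thermal terms of the nuclei counted on each side. Here, going from electronic energy to enthalpy at B3LYP-D3(BJ)/def2-SVP in the gas phase moves the barrier, counted from the separated molecules, by 0.0 kcal/mol, which counts as about the same. With free energy, going from electronic energy to free energy (harmonic, 1 atm) at B3LYP-D3(BJ)/def2-SVP in the gas phase raises the barrier, counted from the separated molecules, by 10.5 kcal/mol. Treat the low modes differently, and going from electronic energy to free energy (low modes after Grimme, 1 atm) at B3LYP-D3(BJ)/def2-SVP in the gas phase raises the barrier, counted from the separated molecules, by 12.2 kcal/mol. At the other standard state you get a barrier in free energy (harmonic, 1 M) above the separated molecules at ωB97M-V/def2-TZVP//B3LYP-D3(BJ)/def2-SVP in the gas phase that comes to 30.0 kcal/mol.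

What do other levels say on the same geometries? You find that with the saddle point and the minima on both sides kept as optimised at B3LYP-D3(BJ)/def2-SVP, the barrier in electronic energy above the separated molecules in the gas phase comes to 9.2 kcal/mol at B3LYP-D3(BJ)/def2-SVP, 22.2 kcal/mol at M06-2X/6-311+G(d,p), 19.6 kcal/mol at ωB97X-D/def2-SVP and 21.4 kcal/mol at ωB97M-V/def2-TZVP. Against the geometry's own level, going from B3LYP-D3(BJ)/def2-SVP to M06-2X/6-311+G(d,p)//B3LYP-D3(BJ)/def2-SVP, in electronic energy in the gas phase, raises the barrier, counted from the separated molecules, by 13.0 kcal/mol. Likewise, going from B3LYP-D3(BJ)/def2-SVP to ωB97X-D/def2-SVP//B3LYP-D3(BJ)/def2-SVP, in electronic energy in the gas phase, raises the barrier, counted from the separated molecules, by 10.5 kcal/mol.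

And the medium? For acetonitrile, going from the gas phase to the SMD (solvation model based on density) continuum model of acetonitrile at B3LYP-D3(BJ)/def2-SVP, in electronic energy, lowers the barrier, counted from the separated molecules, by 1.6 kcal/mol. For toluene, going from the gas phase to the SMD (solvation model based on density) continuum model of toluene at B3LYP-D3(BJ)/def2-SVP, in electronic energy, moves the barrier, counted from the separated molecules, by 0.7 kcal/mol, which counts as about the same.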